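In the pyrone `CO[c:9]1[cH:5][cH:3]oc(=O)[cH:1]1`, the ring carbon C1 bears one hydrogen and stands between the carbonyl carbon and C9, which carries the methoxy group; C3 bears one hydrogen and is bonded to the ring oxygen, and C5 lies between C3 and C9. In the alkyne `C[C:4]#[CH:7]`, C4 carries the methyl group and C7 carries a hydrogen. The reaction as drawn is `CO[c:9]1[cH:5][cH:3]oc(=O)[cH:1]1.C[C:4]#[CH:7]>>CO[C:9]1=[CH:5][C@H:3]2OC(=O)[C@@H:1]1[C:4](C)=[CH:7]2`. As drawn, from left to right, this step is a Diels-Alder reaction of a 2-pyrone with an alkyne. The product `CO[C:9]1=[CH:5][C@@H:3]2[CH:7]=[C:4](C)[C@H:1]1C(=O)O2` is a bicyclic molecule that holds all the atoms of both reactants. Two bonds form: C1-C4 joins the ring carbon next to the carbonyl carbon to the alkyne carbon with the methyl group, and C3-C7 joins the ring carbon next to the ring oxygen to the alkyne carbon with the hydrogen. No bond breaks as drawn. C1-C9 and C5-C3 each drop to a single bond, C9-C5 rises to a double bond, and C4-C7 drops from a triple to a double bond. C1 and C3 are the bridgeheads of the product, and each is a stereocentre as drawn. Three bridges of two atoms link them: C9 with C5, C4 with C7, and the carbonyl carbon with the ring oxygen. The geometries come from B3LYP-D3(BJ)/def2-SVP and stay the same at both levels; a reaction energy is the difference between the separate, relaxed molecules of the two sides; the comparison is of electronic energies in the gas phase. This step's reaction energy is -26.5 kcal/mol at B3LYP/def2-SVP and -34.0 kcal/mol at B3LYP-D3(BJ)/def2-SVP: a shift of -7.5 kcal/mol. Among the 389 steps counted for this class, the median shift is -9.0 kcal/mol and eight of ten fall between -10.6 kcal/mol and -7.8 kcal/mol; among those counted, this step lies over that span. For a further step of this class, take 9.0 kcal/mol off the value at B3LYP/def2-SVP, and the result estimates its reaction energy at B3LYP-D3(BJ)/def2-SVP, give or take 1.6 kcal/mol, that span's farthest reach from its median; the margin tells how well the one level can stand in for the other in this class, not how accurate either is. This step by the rule: -26.5 kcal/mol less 9.0 kcal/mol comes to -35.5 kcal/mol, against -34.0 kcal/mol at B3LYP-D3(BJ)/def2-SVP, a gap of 1.5 kcal/mol, inside the margin; since the margin is the span's longer side, a step beyond the end nearer the median can still lie inside it.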